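`[CH2:6]=[N+:1]=[N-:7].CC(C)(C)O[CH:4]=[C:2](C)C`

How far does the barrier for adding diazomethane to a trisubstituted alkene depend on the group on C4?

Let us begin with the drawing of the tert-butoxy member: `[CH2:6]=[N+:1]=[N-:7].CC(C)(C)O[CH:4]=[C:2](C)C>>CC(C)(C)O[C@H:4]1[N:7]=[N:1][CH2:6][C:2]1(C)C`. C2 carries two methyl groups, and C4 carries one hydrogen and the tert-butoxy group, joined through its oxygen. The second alkene is `COC(OC)[CH:4]=[C:2](C)C`. Its C2 is unchanged, and its C4 carries the dimethoxymethyl group, joined through a carbon that bears two methoxy groups. Diazomethane, `[CH2:6]=[N+:1]=[N-:7]`, is the partner in both members. Two bonds form, C6-C2 and N7-C4, and a ring of five atoms closes. C2-C4 drops to a single bond, and C6-N1 drops to a single bond too. The one change stands directly on C4, an atom that takes on a new bond, and the two methyl groups on C2 are common to both members.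

What should someone expect who has only these structures to go on? The forecaster reasoned that diazomethane would be a nucleophilic dipole, donating mainly into the empty orbital of the alkene. The forecaster thought that the oxygen on C4 would make the tert-butoxy alkene an electron-rich enol ether, with that empty orbital raised and the donation weakened. It argued that the tert-butoxy member would also lose the conjugation of its oxygen with the double bond in the transition state. It judged that C6 meeting C2 would be a polarity mismatch there. The dimethoxymethyl alkene was expected to behave as an ordinary trisubstituted olefin, with a mildly withdrawing group on C4. The forecaster concluded that the dimethoxymethyl member would have the lower barrier, and it guessed a size for the gap.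

Unless something else is named, barriers are counted from the separated molecules and given in electronic energy, in the gas phase, at ωB97M-V/def2-TZVP//B3LYP-D3(BJ)/def2-SVP. On the direction of the change, the blind forecast that the dimethoxymethyl member would have the lower barrier holds: the barrier in electronic energy above the separated molecules at ωB97M-V/def2-TZVP//B3LYP-D3(BJ)/def2-SVP in the gas phase for the dimethoxymethyl member, 16.9 kcal/mol, is lower than that for the tert-butoxy member, 21.6 kcal/mol. The blind forecast of 3.0 kcal/mol for the gap by which the dimethoxymethyl member would lie below the other, both barriers taken in electronic energy above the separated molecules at ωB97M-V/def2-TZVP//B3LYP-D3(BJ)/def2-SVP in the gas phase, came out 1.7 kcal/mol too small, which counts as a hit. Computed as one difference, the barrier in electronic energy above the separated molecules at ωB97M-V/def2-TZVP//B3LYP-D3(BJ)/def2-SVP in the gas phase of the tert-butoxy member lies 4.7 kcal/mol above that of the dimethoxymethyl member.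

Now look at each transition state, atom by atom. Bond orders are Wiberg bond orders in the IAO basis and charges are IAO charges, at B3LYP-D3(BJ)/def2-SVP. The transition state is early in both members. The two members are about the same in the share of its change in bond order that C6-C2 has made, the share of its change in bond order that N7-C4 has made and the charge on C6, all at the transition state.

Next come the charges on three reacting atoms. The changed group stands on C4. There, the charge on C4 at the transition state of the dimethoxymethyl member, -0.22 e, is more negative than that at the transition state of the tert-butoxy member, 0.02 e. At the other alkene carbon, C2, the charge on C2 at the transition state of the dimethoxymethyl member, 0.03 e, is more positive than that at the transition state of the tert-butoxy member, -0.01 e. Now N7, the atom that bonds to C4: the charge on N7 at the transition state of the tert-butoxy member, -0.15 e, is more negative than that at the transition state of the dimethoxymethyl member, -0.09 e.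

Does the charge on N7 at the transition state go along with the barrier?

In this pair the lower barrier in electronic energy above the separated molecules at ωB97M-V/def2-TZVP//B3LYP-D3(BJ)/def2-SVP in the gas phase goes with the less negative charge on N7 at the transition state.

Where the step ends comes next: the reaction energy in electronic energy between the separate, relaxed molecules of the two sides at ωB97M-V/def2-TZVP//B3LYP-D3(BJ)/def2-SVP in the gas phase for the dimethoxymethyl member, -40.0 kcal/mol, is lower than that for the tert-butoxy member, -38.1 kcal/mol. Last, the barriers of the method that shaped the geometries: the barrier in electronic energy above the separated molecules at B3LYP-D3(BJ)/def2-SVP in the gas phase for the dimethoxymethyl member, 13.6 kcal/mol, is lower than that for the tert-butoxy member, 17.5 kcal/mol.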